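`CC[C:2](=[C:9]=[O:5])[C:4](C)=[O:6].CS(=O)(=O)/[N:8]=[CH:7]/C>>CC[C:2]1=[C:4](C)[O:6][C@@H:7](C)[N:8](S(C)(=O)=O)[C:9]1=[O:5]`

`C[C:4](=[O:6])[C:2](CC#N)=[C:9]=[O:5].CS(=O)(=O)/[N:8]=[CH:7]/C>>CS(=O)(=O)[N:8]1[C:9](=[O:5])[C:2](CC#N)=[C:4](C)[O:6][C@@H:7]1C`

The two reactions shown share their class: either one, taken from left to right as drawn, is a [4+2] cycloaddition of an alpha-oxoketene with an imine to a 2,3-dihydro-1,3-oxazin-4-one.

One group separates the two reactions: C2 carries an ethyl group in the ethyl member and a cyanomethyl group in the cyanomethyl member. Each left-hand side holds two molecules. One is the alpha-oxoketene, a chain in which C2 is double-bonded to C9 and C9 is double-bonded to O5, while C2 also bears an acetyl group with its carbonyl at C4 and O6. The other is the imine, the same in both members: C7 is double-bonded to N8, C7 bears a methyl group and N8 a methanesulfonyl group. Each right-hand side holds one molecule. It has a six-membered ring. The ring runs from C2 to C4, O6, C7, N8, C9 and back to C2. Two bonds form, O6-C7 and C9-N8, and they join the two molecules. No bond breaks in the drawing. C7-N8, O6-C4 and C2-C9 each drop to a single bond, and C4-C2 rises to a double bond. The changed group stands on C2 on both sides, an atom whose bonds change. In both members a methylene carbon links C2 to the rest of the group: a methyl group in the ethyl member, a cyano group in the cyanomethyl member.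

Two reaction energies within 1.0 kcal/mol of each other are too close to call; otherwise the more negative one is named as the lower; the structures of reactants and products were optimised once, at B3LYP-D3(BJ)/def2-SVP, and both levels use them; gas phase and electronic energy are common to the four reaction energies; for both members the reaction energy is taken between the separate, relaxed molecules of the two sides, right-hand side less left-hand side. The ethyl member has a reaction energy of -35.1 kcal/mol at M06-2X/def2-TZVP, the cyanomethyl member one of -37.5 kcal/mol; the two differ by 2.4 kcal/mol, with the cyanomethyl member the lower. The ethyl member's reaction energy at ωB97M-V/def2-TZVP amounts to -34.4 kcal/mol, the cyanomethyl member's to -37.1 kcal/mol, so that the cyanomethyl member lies 2.7 kcal/mol lower. On paper, the cyanomethyl member's reaction forwards and the ethyl member's backwards add up to an exchange, whose energy is the cyanomethyl member's reaction energy less the ethyl member's. As the level changes, the ethyl member's reaction energy shifts by +0.7 kcal/mol, the cyanomethyl member's by +0.4 kcal/mol; the difference between the two changes by 0.3 kcal/mol, from -2.4 kcal/mol to -2.7 kcal/mol. Within the class (40 counted pairs from 35 reactions), a pair's difference changes by a median of 0.4 kcal/mol, against 0.9 kcal/mol for a reaction energy alone, both as sizes; in eight pairs out of ten the change is 0.6 kcal/mol or less; for the 30 pairs that can be ranked at M06-2X/def2-TZVP, the ranking at ωB97M-V/def2-TZVP is the same in 28, reversed in none and too close to call in 2; that count includes this pair. For a pair of the class that was not counted, estimate the difference at ωB97M-V/def2-TZVP by the one at M06-2X/def2-TZVP; eight times out of ten the two lie within 0.6 kcal/mol; in 28 of the 30 ranked pairs the lower member stays the same; for a single reaction energy the median shift is 0.9 kcal/mol, two times the difference's 0.4 kcal/mol or more; agreement between the two settings is counted; the accuracy of either level is a separate matter. The rule, applied to this pair, misses by 0.3 kcal/mol, within the 0.6 kcal/mol allowed; and the cyanomethyl member keeps the lower reaction energy from M06-2X/def2-TZVP to ωB97M-V/def2-TZVP.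

How often such an estimate holds was counted on some computed cases of the class; for further cases it may hold less often.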